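Two small molecules meet in this case. The alkyne `[CH:2]#[C:8]C` has a methyl group on C8 and a single hydrogen on the terminal carbon C2. The borane `[BH:1](Oc1ccco1)Oc1ccco1` carries one hydrogen, H1, on B1, and beside it two furyloxy groups, each bound to boron through oxygen. The step is drawn as `C[C:8]#[CH:2].c1coc(O[BH:1]Oc2ccco2)c1>>C/[CH:8]=[CH:2]/[B:1](Oc1ccco1)Oc1ccco1`. The step drawn here, read from left to right, is a hydroboration of an alkyne by a free monomeric borane, boron and hydrogen adding to one side over four centres. The drawing fixes the bookkeeping: C2-B1 forms, C8-H1 forms and B1-H1 breaks. C2-C8 stands as a triple bond on the left and as a double bond on the right, while both furyloxy groups stay on B1. Boron thus ends on the terminal carbon, and H1 ends on the carbon that bears the methyl group.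

The drawing leaves the energy open. How high is the saddle point between these structures? From which starting point is that height counted? And what becomes of the number when the geometries stay as they are and the level changes?

Here the level is ωB97M-V/def2-TZVP//B3LYP-D3(BJ)/def2-SVP in the gas phase, energies are told in electronic energy and a barrier is measured from the separated molecules, save where something else is named. For the saddle point of this step, the calculation gives a barrier of 20.9 kcal/mol above the separated molecules, in electronic energy at ωB97M-V/def2-TZVP//B3LYP-D3(BJ)/def2-SVP in the gas phase.

The two partners can also be taken together, as the complex that they form at the reactant end of the path, and this minimum offers a second starting point. The same saddle point carries a barrier of 26.4 kcal/mol above the complex of the two partners, in electronic energy at ωB97M-V/def2-TZVP//B3LYP-D3(BJ)/def2-SVP in the gas phase. As for the distance between the two zeros, counted from the complex of the two partners the barrier in electronic energy at B3LYP-D3(BJ)/def2-SVP in the gas phase is 6.5 kcal/mol higher than counted from the separated molecules. Keep basis-set superposition in mind: with a double-zeta basis, partners that sit close use each other's basis functions, so the complex and the saddle point both come out a few kcal/mol too low relative to the separated molecules.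

The next question concerns the level, with the structures held unchanged. One set of structures, the saddle point and the minima on both sides as optimised at B3LYP-D3(BJ)/def2-SVP, gives a barrier in electronic energy above the separated molecules in the gas phase of 18.3 kcal/mol at B3LYP-D3(BJ)/def2-SVP, 19.7 kcal/mol at B3LYP-D3(BJ)/6-31G(d), 12.0 kcal/mol at PBE0-D3(BJ)/def2-SVP and 20.9 kcal/mol at ωB97M-V/def2-TZVP. Two of these levels can then be set directly against the level of the geometries. With B3LYP-D3(BJ)/def2-SVP as the reference, B3LYP-D3(BJ)/6-31G(d)//B3LYP-D3(BJ)/def2-SVP gives a barrier, counted from the separated molecules, that is 1.4 kcal/mol higher, in electronic energy in the gas phase. With B3LYP-D3(BJ)/def2-SVP as the reference, PBE0-D3(BJ)/def2-SVP//B3LYP-D3(BJ)/def2-SVP gives a barrier, counted from the separated molecules, that is 6.3 kcal/mol lower, in electronic energy in the gas phase.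

What remains is where the step leads, namely the minimum that holds the alkenyl borane at the far end of the path. The step shows a -44.8 kcal/mol reaction energy between the minima at the two ends of the path, in electronic energy at B3LYP-D3(BJ)/def2-SVP in the gas phase. The path has a -42.8 kcal/mol reaction energy between the minima at the two ends of the path, in electronic energy at ωB97M-V/def2-TZVP//B3LYP-D3(BJ)/def2-SVP in the gas phase.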